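Begin at the reactant end of the path, with the step as drawn: `Clc1ccccc1[N:3]=[N+:1]=[N-:2].C[Se][CH:6]=[CH2:5]>>C[Se][C@H:6]1[N:3](c2ccccc2Cl)[N:1]=[N:2][CH2:5]1`. The step drawn here, read from left to right, is a 1,3-dipolar cycloaddition of an azide to an alkene.

What do you have on the left? One partner is a chain of three nitrogens. N3 carries the chlorophenyl ring, N1 is the central atom with the formal plus charge, and N2 is the terminal atom with the formal minus charge. The other partner is an alkene. C6 carries the selenium with its methyl group, and C5 is the methylene end. Write these labels on your own sketch now, because you will need them all the way along.

Now read the right-hand side the same way. N3 still carries the chlorophenyl ring, C6 carries the selenium and one hydrogen, C5 is a methylene group, and N1 and N2 are joined by a double bond. The product as drawn holds a ring of five atoms, three nitrogens and two carbons.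

Which bonds have to change? Two bonds form, N3-C6 and N2-C5. Notice the pairing: the nitrogen with the ring goes to the carbon with the selenium, and the terminal nitrogen goes to the methylene carbon. C6-C5 drops to a single bond. N3-N1 drops to a single bond too.

Two conventions now, and then we walk. What follows is electronic energy at B3LYP-D3(BJ)/def2-SVP in the gas phase, with each barrier counted from the complex of the two partners, wherever nothing else is named. For the bonds, the bond orders are of Wiberg's kind, in the IAO basis.

Where does the transition state lie? The transition state is reached at 40% of the stretch of the path in which the bonds change. Turn to N3-C6 and N2-C5: at 40% of the stretch of the path in which the bonds change, the electronic energy at B3LYP-D3(BJ)/def2-SVP in the gas phase is 17.9 kcal/mol above the complex of the two partners, with N3-C6 at 2.27 Å (bond order 0.26), N2-C5 at 2.04 Å (0.43).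

How high is the climb? In the calculation it comes out as a barrier of 17.9 kcal/mol above the complex of the two partners, in electronic energy at B3LYP-D3(BJ)/def2-SVP in the gas phase. Right beside it stands a barrier of 23.1 kcal/mol above the complex of the two partners, in electronic energy at ωB97M-V/def2-TZVP//B3LYP-D3(BJ)/def2-SVP in the gas phase.

How far have the bond changes come at that saddle point? Judged by how far the bond changes have come at the transition state, 35% on average (under 40% early, over 60% late), the transition state is early; the per cent of the stretch says where it lies on the way, which is another measure.

Do the two new bonds change together, or one after the other? Along the path N2-C5 changes before N3-C6. Now take each bond by itself. N2-C5 reaches half of its change at 44% of the stretch of the path in which the bonds change, and then N3-C6 reaches half of its change at 63% of that stretch. Along the path the bonds change in one stage.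

Stay with N3-C6 and N2-C5, beyond the transition state: at 97% of the stretch of the path in which the bonds change, the electronic energy at B3LYP-D3(BJ)/def2-SVP in the gas phase is 12.5 kcal/mol below the complex of the two partners, with N3-C6 at 1.63 Å (bond order 0.86), N2-C5 at 1.49 Å (0.99). The path goes on beyond the point at 97% of that stretch: the energy there is still 9.4 kcal/mol above the minimum at the product end of the path. The calculation gives a reaction energy of -21.9 kcal/mol between the minima at the two ends of the path, in electronic energy at B3LYP-D3(BJ)/def2-SVP in the gas phase.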